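Start with what stays the same in both reactions. Each begins from one bicyclic skeleton, and each expels the same small molecule. Take the methyl member as drawn: `C[C@H]1C[C@:9]2(C)[N:1]=[CH:8][C@H:7]1[N:6]=[N:5]2>>C[C@H]1C[C:9](C)=[N:1][CH:8]=[CH:7]1.[N:6]#[N:5]`. Read it along the ring. A two-nitrogen bridge, N5 and N6, spans C9 and C7, and on the other side C9 is joined through N1 to C8 and then to C7. C9 carries a methyl group of its own in both members, and a methylene links it to the carbon that holds the varied group. C9-N5 and N6-C7 break, so the bridge leaves as a molecule of nitrogen. What remains is a six-membered ring. In that ring C9-N1 rises to a double bond, C8-N1 drops to a single bond and C7-C8 rises to a double bond, while in the departing nitrogen N5-N6 rises to a triple bond.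

So what changes? One group, on the ring carbon bonded to C7: methyl in one member, methoxycarbonyloxy in the other, as in `COC(=O)O[C@@H]1C[C@@:9]2(C)[N:1]=[CH:8][C@@H:7]1[N:6]=[N:5]2`. That carbon forms and breaks nothing itself, yet it stands next to C7, one end of a breaking bond. You can now put the open questions. Does the barrier move at all? Does N6-C7, the bond beside the group, run ahead of C9-N5? Do the charges on the reacting atoms shift? Where does each step end?

You need energies for this. What follows is electronic energy at ωB97M-V/def2-TZVP on geometries from B3LYP-D3(BJ)/def2-SVP in the gas phase wherever nothing else is named, with each barrier counted from the reactant at its lowest located minimum. How high is the barrier, then? Going from the methyl member to the methoxycarbonyloxy member lowers the barrier in electronic energy above the reactant at its lowest located minimum at ωB97M-V/def2-TZVP//B3LYP-D3(BJ)/def2-SVP in the gas phase by 1.5 kcal/mol, from 11.2 kcal/mol to 9.7 kcal/mol.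

Now go to the transition states. Bond orders are Wiberg bond orders in the IAO basis and charges are IAO charges, at B3LYP-D3(BJ)/def2-SVP. Begin with N6-C7, next door to the group, and hold it against C9-N5. What do you find in each member? C9-N5 and N6-C7 are about equally far along at the transition state of the methyl member, and N6-C7 and C9-N5 are about equally far along at the transition state of the methoxycarbonyloxy member. Where on the path does the saddle point stand? The transition state is early in both members. Next, set the two members side by side, atom by atom: the two members are about the same in the mean share of their change in bond order that the two breaking bonds have made, the charge on C9, the charge on N5, the charge on N6, the charge on C7 and the synchronicity, all at the transition state.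

Where does each step end? The reaction energy in electronic energy between the separate, relaxed molecules of the two sides at ωB97M-V/def2-TZVP//B3LYP-D3(BJ)/def2-SVP in the gas phase for the methoxycarbonyloxy member, -36.5 kcal/mol, is lower than that for the methyl member, -34.8 kcal/mol. Here is one last pair of barriers for you to set beside the first: the barrier in electronic energy above the reactant at its lowest located minimum at B3LYP-D3(BJ)/def2-SVP in the gas phase for the methoxycarbonyloxy member, 6.2 kcal/mol, is lower than that for the methyl member, 7.5 kcal/mol.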